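The groups next to the reacting atoms can be read from the drawing, `CC/[CH:3]=[N+:2](/C)[CH2-:9].C/[CH:4]=[CH:7]/CC#N>>CC[C@H:3]1[N:2](C)[CH2:9][C@H:7](CC#N)[C@H:4]1C`. In the three-atom partner C3 bears an ethyl group and N2 a methyl group, while C9 is a methylene end with two hydrogens; N2 has the formal positive charge and C9 the formal negative one. In the other partner C4 bears a methyl group and C7 a cyanomethyl chain, whose cyano group stands one methylene away from C7. C3-C4 forms and C9-C7 forms, and a ring of five atoms closes through N2. C3-N2 drops to a single bond, and C4-C7 drops to a single bond.

As drawn, from left to right, this step is a 1,3-dipolar cycloaddition of an azomethine ylide to an alkene.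

From these structures the forecaster reasoned that a dipole with only an ethyl and a methyl group would be very reactive. It reasoned that the cyano group could not conjugate with the double bond across the methylene. The forecaster concluded that the barrier would rest on the small gap between the highest filled orbital of the ylide and the lowest empty orbital of the alkene. The forecaster argued that two new carbon-carbon sigma bonds would replace one carbon-carbon pi bond and the charge-separated pi system of the ylide. It pictured the ylide as a high-energy species at the outset. It expected a negative reaction energy.

One saddle point can be quoted in several ways. For what stands here, energies are given in electronic energy at ωB97M-V/def2-TZVP//B3LYP-D3(BJ)/def2-SVP in the gas phase and a barrier is counted from the separated molecules, unless something else is named. The calculation arrives at a barrier that comes to 3.5 kcal/mol in electronic energy above the separated molecules at ωB97M-V/def2-TZVP//B3LYP-D3(BJ)/def2-SVP in the gas phase. The blind forecast of 12.0 kcal/mol for the barrier in electronic energy above the separated molecules at ωB97M-V/def2-TZVP//B3LYP-D3(BJ)/def2-SVP in the gas phase turned out 8.5 kcal/mol too high.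

The bare electronic energy is the first rung of a ladder of energies. Zero-point energy is the vibrational energy that a molecule retains even in its lowest vibrational state. Its inclusion leads to a barrier that comes to 5.9 kcal/mol in electronic energy with zero-point energy above the separated molecules at ωB97M-V/def2-TZVP//B3LYP-D3(BJ)/def2-SVP in the gas phase. Enthalpy is the next kind, and the step shows a barrier that comes to 5.0 kcal/mol in enthalpy above the separated molecules at ωB97M-V/def2-TZVP//B3LYP-D3(BJ)/def2-SVP in the gas phase. Free energy in the harmonic treatment comes next, with a barrier that comes to 19.4 kcal/mol in free energy (harmonic, 1 atm) above the separated molecules at ωB97M-V/def2-TZVP//B3LYP-D3(BJ)/def2-SVP in the gas phase. Treating the low modes after Grimme gives a barrier that comes to 20.0 kcal/mol in free energy (low modes after Grimme, 1 atm) above the separated molecules at ωB97M-V/def2-TZVP//B3LYP-D3(BJ)/def2-SVP in the gas phase. The standard state remains as a choice. For the harmonic case the other standard state yields a barrier that comes to 17.5 kcal/mol in free energy (harmonic, 1 M) above the separated molecules at ωB97M-V/def2-TZVP//B3LYP-D3(BJ)/def2-SVP in the gas phase. The Grimme case in that standard state yields a barrier that comes to 18.2 kcal/mol in free energy (low modes after Grimme, 1 M) above the separated molecules at ωB97M-V/def2-TZVP//B3LYP-D3(BJ)/def2-SVP in the gas phase.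

All of these count from the separated molecules. A second zero lies at the complex that the two partners form. The count from there shows a barrier that comes to 8.4 kcal/mol in electronic energy above the complex of the two partners at ωB97M-V/def2-TZVP//B3LYP-D3(BJ)/def2-SVP in the gas phase. Beside it stands a barrier that comes to 11.6 kcal/mol in free energy (low modes after Grimme, 1 atm) above the complex of the two partners at ωB97M-V/def2-TZVP//B3LYP-D3(BJ)/def2-SVP in the gas phase.

Where the step leads is the remaining matter: the product `CC[C@@H]1[C@H](C)[C@@H](CC#N)CN1C`. The path shows a -64.9 kcal/mol reaction energy in electronic energy between the minima at the two ends of the path at ωB97M-V/def2-TZVP//B3LYP-D3(BJ)/def2-SVP in the gas phase. The step carries a -71.3 kcal/mol reaction energy in electronic energy between the separate, relaxed molecules of the two sides at ωB97M-V/def2-TZVP//B3LYP-D3(BJ)/def2-SVP in the gas phase. The reaction has a -58.7 kcal/mol reaction energy in electronic energy between the minima at the two ends of the path at B3LYP-D3(BJ)/def2-SVP in the gas phase. The blind forecast of -55.0 kcal/mol for the reaction energy in electronic energy between the separate, relaxed molecules of the two sides at ωB97M-V/def2-TZVP//B3LYP-D3(BJ)/def2-SVP in the gas phase turned out 16.3 kcal/mol too high.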